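Start with the reaction as drawn: `CC(C)C[C:4]#[CH:1].C[B:5](C)[Cl:7]>>CC(C)C/[C:4](=[CH:1]/[B:5](C)C)[Cl:7]`. The alkyne carbon C1 carries a hydrogen, and its neighbour C4 carries an isobutyl group. The boron B5 carries two methyl groups and the chlorine Cl7. Between the two sides, C1-B5 forms, C4-Cl7 forms, B5-Cl7 breaks, and C1-C4 drops to a double bond.

As drawn, from left to right, this step is a haloboration of an alkyne, boron and the halogen adding to one side over four centres.

How high is the climb to the saddle point of this step, and is that height one number or several? Where does the step end?

Begin with the barest form of the height. Unless something else is named, an energy here is an electronic energy at ωB97M-V/def2-TZVP on geometries from B3LYP-D3(BJ)/def2-SVP in the gas phase and a barrier is counted from the separated molecules. The step then has a 15.2 kcal/mol barrier at ωB97M-V/def2-TZVP//B3LYP-D3(BJ)/def2-SVP in the gas phase, in electronic energy, above the separated molecules.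

What happens to that figure as the kind of energy changes? The first addition is zero-point energy. Zero-point energy is the vibrational energy that a molecule retains even at absolute zero. With it included, the step has a 16.2 kcal/mol barrier at ωB97M-V/def2-TZVP//B3LYP-D3(BJ)/def2-SVP in the gas phase, in electronic energy with zero-point energy, above the separated molecules. Enthalpy is the next kind, and here the saddle point stands with a 15.5 kcal/mol barrier at ωB97M-V/def2-TZVP//B3LYP-D3(BJ)/def2-SVP in the gas phase, in enthalpy, above the separated molecules. Beside that, at B3LYP-D3(BJ)/def2-SVP in the gas phase, enthalpy in place of electronic energy moves the barrier, counted from the separated molecules, by 0.3 kcal/mol: the two values count as about the same. Free energy comes next, and the calculation arrives at a 28.9 kcal/mol barrier at ωB97M-V/def2-TZVP//B3LYP-D3(BJ)/def2-SVP in the gas phase, in free energy (harmonic, 1 atm), above the separated molecules. With the standard state changed, the same treatment gives a 27.0 kcal/mol barrier at ωB97M-V/def2-TZVP//B3LYP-D3(BJ)/def2-SVP in the gas phase, in free energy (harmonic, 1 M), above the separated molecules. The treatment of the low modes comes next, with a 29.4 kcal/mol barrier at ωB97M-V/def2-TZVP//B3LYP-D3(BJ)/def2-SVP in the gas phase, in free energy (low modes after Grimme, 1 atm), above the separated molecules. Its counterpart at the other standard state is a 27.5 kcal/mol barrier at ωB97M-V/def2-TZVP//B3LYP-D3(BJ)/def2-SVP in the gas phase, in free energy (low modes after Grimme, 1 M), above the separated molecules.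

Does the height depend on the electronic method? Keep the geometries and exchange the level. On the geometries optimised at B3LYP-D3(BJ)/def2-SVP, the saddle point's and those of the minima on both sides, the barrier in electronic energy above the separated molecules in the gas phase comes to 11.7 kcal/mol at B3LYP-D3(BJ)/def2-SVP, 11.2 kcal/mol at PBE0-D3(BJ)/def2-TZVP, 14.2 kcal/mol at ωB97X-D/def2-SVP, 16.9 kcal/mol at ωB97X-D/def2-TZVP and 15.2 kcal/mol at ωB97M-V/def2-TZVP. Each of the three comparisons that come now starts from the level of the geometries. From B3LYP-D3(BJ)/def2-SVP to PBE0-D3(BJ)/def2-TZVP//B3LYP-D3(BJ)/def2-SVP the barrier, counted from the separated molecules, moves by 0.5 kcal/mol: the two values count as about the same; both barriers are in electronic energy in the gas phase. Next, from B3LYP-D3(BJ)/def2-SVP to ωB97X-D/def2-SVP//B3LYP-D3(BJ)/def2-SVP the barrier, counted from the separated molecules, rises by 2.5 kcal/mol; both barriers are in electronic energy in the gas phase. Then from B3LYP-D3(BJ)/def2-SVP to ωB97X-D/def2-TZVP//B3LYP-D3(BJ)/def2-SVP the barrier, counted from the separated molecules, rises by 5.2 kcal/mol; both barriers are in electronic energy in the gas phase.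

What does a surrounding continuum do to the barrier? The comparisons here go back to the level of the geometries, with two solvents and two models of each. Going from the gas phase to a conductor-like polarizable continuum model of toluene at B3LYP-D3(BJ)/def2-SVP, in electronic energy, moves the barrier, counted from the separated molecules, by 0.9 kcal/mol: the two values count as about the same. With the second model of that solvent, going from the gas phase to the SMD (solvation model based on density) continuum model of toluene at B3LYP-D3(BJ)/def2-SVP, in electronic energy, lowers the barrier, counted from the separated molecules, by 1.1 kcal/mol. For the other solvent, going from the gas phase to a conductor-like polarizable continuum model of acetonitrile at B3LYP-D3(BJ)/def2-SVP, in electronic energy, lowers the barrier, counted from the separated molecules, by 1.8 kcal/mol. In its second model, going from the gas phase to the SMD (solvation model based on density) continuum model of acetonitrile at B3LYP-D3(BJ)/def2-SVP, in electronic energy, lowers the barrier, counted from the separated molecules, by 2.0 kcal/mol.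

Where does the step lead? In the product `C[B:5](C)/[CH:1]=[C:4](\[Cl:7])CC(C)C`, C1 carries boron and C4 carries chlorine. The path has a -8.1 kcal/mol reaction energy at B3LYP-D3(BJ)/def2-SVP in the gas phase, in electronic energy, between the minima at the two ends of the path. The step has a -6.5 kcal/mol reaction energy at ωB97M-V/def2-TZVP//B3LYP-D3(BJ)/def2-SVP in the gas phase, in electronic energy, between the minima at the two ends of the path.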